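What could the forecaster see? It saw the reaction as drawn, `c1ccc([C:3]#[N+:8][S-:9])cc1.OC[C:6]#[CH:2]>>OC[c:6]1[s:9][n:8][c:3](-c2ccccc2)[cH:2]1`, and it knew which bonds change. The calculation's numbers lay outside its view.

The step drawn here, read from left to right, is a 1,3-dipolar cycloaddition of a nitrile sulfide to an alkyne.

Partner A is `[S-:9][N+:8]#[C:3]c1ccccc1`, which bears C3, N8 and S9, and partner B is `[CH:2]#[C:6]CO`, which bears C2 and C6.

In partner A the chain runs from C3, which carries the phenyl ring, through N8 to S9, with a formal positive charge on N8 and a formal negative charge on S9. In partner B, C2 carries the terminal hydrogen and C6 carries the hydroxymethyl group. As drawn, C3-C2 and S9-C6 form, and the new ring of the product `OC[c:6]1[cH:2][c:3](-c2ccccc2)[n:8][s:9]1` holds C3, N8, S9, C6 and C2.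

What can be reasoned from this alone? The forecaster reasoned that partner A would be a reactive and weakly bound dipole. It reasoned that the stiff alkyne of partner B would have to distort more than an alkene. The forecaster inferred a figure for the barrier from these two points. For the lengths, the forecaster reasoned that the large and soft sulfur atom would bond at a long separation. It thought that the carbon-carbon bond would be the further along of the two. The forecaster thought that the terminal alkyne carbon would be the more accessible end and that the nitrilium-like carbon would be the more electrophilic one. The forecaster concluded that the sulfur-carbon distance would be the longer at the transition state. The forecaster argued that the expected barrier and a strongly exothermic ring closure would place the transition state early.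

The first thing to establish is what kind of point the calculation has located. The optimised saddle point has a single imaginary frequency of 365i cm-1, and along the path the bonds change in one stage. Which motion does that mode carry? Of the stretching of the two forming bonds in the imaginary mode, C3-C2 makes up 79%.

How long are the forming bonds at this point? The optimised structure has C3-C2 measuring 2.26 Å at the transition state. The forecast of 2.25 Å for C3-C2 was 0.01 Å too short, which counts as a hit. The sulfur end then shows S9-C6 measuring 2.79 Å. The forecast of 2.55 Å for S9-C6 was 0.24 Å too short.

A distance needs a yardstick. The finished ring supplies one, with C3-C2 measuring 1.44 Å at the product end of the path and S9-C6 measuring 1.73 Å.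

How much bonding stands behind those distances? By bond order is meant the Wiberg bond order in the IAO basis, by charge the IAO charge, at B3LYP-D3(BJ)/def2-SVP. The forming bonds show C3-C2 with a bond order of 0.24 at the transition state and S9-C6 with a bond order of 0.20. Alongside them stand C3-N8 with a bond order of 2.16 and C2-C6 with a bond order of 2.61. On average the two forming bonds stand at 18% of their change in bond order, and the calculation assigns the structure a synchronicity of 0.92 at the transition state. On where the saddle point sits along the path, the blind forecast that the transition state would be early holds: the transition state is early.

Does charge pass between the partners on the way there? Partner A has given up 0.04 e of charge at the transition state, and partner B has taken up 0.04 e of charge at the transition state. Sulfur shows a charge of -0.11 e on S9 at the reactant end of the path beside a charge of 0.02 e on S9 at the transition state. Which pair of frontier orbitals stands closer? The gap from the HOMO of partner A to the LUMO of partner B at B3LYP-D3(BJ)/def2-SVP, 6.2 eV, is larger than the gap from the HOMO of partner B to the LUMO of partner A at B3LYP-D3(BJ)/def2-SVP, 5.5 eV.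

Energies come next, and their terms must be fixed: what follows is electronic energy at ωB97M-V/def2-TZVP on geometries from B3LYP-D3(BJ)/def2-SVP in the gas phase, with each barrier counted from the separated molecules, wherever nothing else is named. What does reaching this geometry cost, and what comes back from the contact between the partners? The 12.8 kcal/mol of electronic energy to distort partner A, the 6.5 kcal/mol of electronic energy to distort partner B and the electronic interaction energy of -14.0 kcal/mol between them add up to the barrier of 5.3 kcal/mol in electronic energy above the separated molecules at B3LYP-D3(BJ)/def2-SVP in the gas phase.

Does a surrounding medium move that figure? The barrier, counted from the separated molecules, rises by 2.1 kcal/mol on the way from the gas phase into the SMD (solvation model based on density) continuum model of toluene, at B3LYP-D3(BJ)/def2-SVP, in electronic energy. For the polar case, the barrier, counted from the separated molecules, rises by 2.7 kcal/mol on the way from the gas phase into the SMD (solvation model based on density) continuum model of acetonitrile, at B3LYP-D3(BJ)/def2-SVP, in electronic energy.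

How much energy does the whole step involve? The two ends of the step differ by a reaction energy that comes to -86.9 kcal/mol between the separate, relaxed molecules of the two sides, in electronic energy at ωB97M-V/def2-TZVP//B3LYP-D3(BJ)/def2-SVP in the gas phase.

One question remains: how high is the barrier, and how much does the answer depend on the method? The barrier in electronic energy above the separated molecules in the gas phase, always with the saddle point and the minima on both sides as optimised at B3LYP-D3(BJ)/def2-SVP, comes to 5.3 kcal/mol at B3LYP-D3(BJ)/def2-SVP, 5.1 kcal/mol at B3LYP-D3(BJ)/6-31G(d), 4.8 kcal/mol at PBE0-D3(BJ)/def2-SVP, 6.6 kcal/mol at PBE0-D3(BJ)/def2-TZVP and 9.4 kcal/mol at ωB97M-V/def2-TZVP. The blind forecast of 12.0 kcal/mol for the barrier in electronic energy above the separated molecules at ωB97M-V/def2-TZVP//B3LYP-D3(BJ)/def2-SVP in the gas phase was 2.6 kcal/mol too high.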